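`C/[CH:5]=[C:4](/C)[C:8](N)=[C:3](N)N`

The ring in which the bonds change has four atoms at the saddle point, C3, C8, C4 and C5, and the reaction that passes through it is `C/[CH:5]=[C:4](/C)[C:8](N)=[C:3](N)N>>C[CH:5]1[C:3](N)(N)[C:8](N)=[C:4]1C`.

Read the reactant along its chain. C5 carries a methyl group and a double bond to C4. C4 carries a second methyl group and a single bond to C8. C8 bears an amino group and a double bond to C3, and C3 bears two amino groups. In the product, C3 still holds both amino groups and is joined to C5, so a ring of four carbons closes. C3-C5 is the new bond. C8-C3 drops to a single bond, C4-C5 drops to a single bond, and C8-C4 rises to a double bond.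

The saddle point and the minima on both sides were optimised at B3LYP-D3(BJ)/def2-SVP. Every other level here is a single point on those structures. How high is the barrier at the level of the geometries? What follows is electronic energy at B3LYP-D3(BJ)/def2-SVP in the gas phase wherever nothing else is named, with each barrier counted from the minimum at the reactant end of the path. For this ring closure the calculation finds a barrier of 40.1 kcal/mol in electronic energy above the minimum at the reactant end of the path at B3LYP-D3(BJ)/def2-SVP in the gas phase.

What does M06-2X/def2-TZVP give for the same saddle point? This single point yields a barrier of 43.7 kcal/mol in electronic energy above the minimum at the reactant end of the path at M06-2X/def2-TZVP//B3LYP-D3(BJ)/def2-SVP in the gas phase.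

And what does ωB97M-V/def2-TZVP give? Here the saddle point stands at a barrier of 42.0 kcal/mol in electronic energy above the minimum at the reactant end of the path at ωB97M-V/def2-TZVP//B3LYP-D3(BJ)/def2-SVP in the gas phase.

What becomes of the two ends of the path, the open chain and the ring? On the optimised structures the ring closure comes with an 8.8 kcal/mol reaction energy in electronic energy between the minima at the two ends of the path at B3LYP-D3(BJ)/def2-SVP in the gas phase. The first single point carries a 7.1 kcal/mol reaction energy in electronic energy between the minima at the two ends of the path at M06-2X/def2-TZVP//B3LYP-D3(BJ)/def2-SVP in the gas phase. The second brings a 4.5 kcal/mol reaction energy in electronic energy between the minima at the two ends of the path at ωB97M-V/def2-TZVP//B3LYP-D3(BJ)/def2-SVP in the gas phase.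

How far does each single-point barrier stand from the barrier of the optimisation? Take the single points in the same order. For the first, in electronic energy in the gas phase, the change from B3LYP-D3(BJ)/def2-SVP to M06-2X/def2-TZVP//B3LYP-D3(BJ)/def2-SVP raises the barrier, counted from the minimum at the reactant end of the path, by 3.6 kcal/mol. For the second, in electronic energy in the gas phase, the change from B3LYP-D3(BJ)/def2-SVP to ωB97M-V/def2-TZVP//B3LYP-D3(BJ)/def2-SVP raises the barrier, counted from the minimum at the reactant end of the path, by 1.9 kcal/mol.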